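Student: In `C[O:7][C:6][CH2:3]c1ccco1>>C[O:7]/[CH:6]=[CH:3]\c1ccco1`, what has to change between the left side and the right side?

Tutor: H3-C6 has to form and H3-C3 has to break. As drawn, from left to right, this step is a 1,2-shift of hydrogen in a singlet carbene. On the left stands the carbene. Its carbene carbon is C6, which carries a methoxy group through O7 and has no hydrogen of its own. C3 is a methylene carbon: it bears H3, a second hydrogen and a furan ring, attached through the ring carbon next to the ring oxygen. On the right stands an enol ether, an isomer of the carbene, with a furan ring at one end of its carbon-carbon double bond and a methoxy group at the other. The former H3 now sits on C6, which has stopped being a carbene carbon. C3-C6 rises to a double bond. As drawn, the methoxy group on C6 and the furan ring on C3 stand cis across that double bond.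

Each reaction energy is the difference between the reactant and the product, each at its lowest located minimum: what the product side has, less what the reactant side has; throughout this class one molecule becomes another; energies, geometries and harmonic frequencies alike come from B3LYP-D3(BJ)/def2-SVP, gas phase; each species counts as an ideal gas at 1 atm, 298.15 K. In electronic energy the reaction energy is -48.9 kcal/mol, in free energy -47.4 kcal/mol: this step's correction comes to +1.5 kcal/mol. The entropy term alone comes to +0.5 kcal/mol: as many molecules leave as entered, and what changes is mostly vibration; the rest of the correction, +1.0 kcal/mol, is zero-point energy and thermal enthalpy. Leaving the class aside and counting all 14,077 computed steps in which one molecule becomes another, none larger than 26 non-hydrogen atoms, the middle one of the corrections is 0.0 kcal/mol; four in five stay between -1.7 kcal/mol and +2.8 kcal/mol; a step of an unknown class can go by its electronic reaction energy alone, give or take 2.8 kcal/mol. In this class by itself 117 steps are counted: a median correction of +1.7 kcal/mol, with four in five from +0.3 kcal/mol to +2.8 kcal/mol; this step's own correction lies inside that range. With the class known, add 1.7 kcal/mol to a further step's electronic reaction energy to get the one in free energy, with a margin of 1.4 kcal/mol (how far that range reaches from its median); the margins told here describe the correction's spread, not the reaction energy's accuracy. On this step the coarser rule adds nothing: -48.9 kcal/mol against -47.4 kcal/mol computed, 1.5 kcal/mol apart, inside the coarser rule's margin of 2.8 kcal/mol. With the class's median instead, -48.9 kcal/mol plus 1.7 kcal/mol makes -47.2 kcal/mol, 0.2 kcal/mol away from the computed -47.4 kcal/mol, inside the class's margin of 1.4 kcal/mol; on this step the class's rule is the closer of the two.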